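Start with what sits on the reacting atoms, as drawn in `C[C:6](C)=[S+:8][O-:9].C[C:4]#[C:3]c1cccc(F)c1>>C[C:6]1(C)[S:8][O:9][C:4](C)=[C:3]1c1cccc(F)c1`. Take the sulfine `C[C:6](C)=[S+:8][O-:9]`. C6 carries two methyl groups and is joined to S8 by a double bond; S8 holds a formal positive charge, and O9, the oxygen on sulfur, holds a formal negative charge. Now the alkyne `C[C:4]#[C:3]c1cccc(F)c1`. Its two triple-bonded carbons are C3 and C4. C4 carries a methyl group. C3 carries an aromatic ring with a fluorine in the meta position, counted from the ring carbon attached to C3. What stands on each carbon that reacts, then? You have two methyl groups on C6, one methyl group on C4 and the fluorophenyl ring on C3, and none of the three bears a hydrogen. As drawn, from left to right, this step is a 1,3-dipolar cycloaddition of a sulfine (a thiocarbonyl oxide) to an alkyne.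

Which atoms meet? The labels tell you: C6 of the sulfine meets C3, the ring-bearing carbon of the alkyne, and O9 meets C4, the methyl-bearing carbon. Two bonds form, C6-C3 and O9-C4. Does anything break? As drawn, none of the bonds comes apart. What happens to the bonds already there? C6-S8 drops to a single bond. C3-C4, a triple bond in the alkyne, stands as a double bond in the product. S8-O9 is drawn as a single bond on both sides of the arrow, and the two formal charges are absent from the product.

Where does that leave the atoms? Look at the product `C[C:6]1(C)[S:8][O:9][C:4](C)=[C:3]1c1cccc(F)c1`. C6 holds its two methyl groups, S8 and C3. S8 links C6 to O9, and O9 links S8 to C4. C4 keeps its methyl group, and C3 keeps the fluorophenyl ring. Count round the new ring and you pass C6, S8, O9, C4 and C3: five atoms, with the double bond between C3 and C4. And between the two ends of the path? At the saddle point the reacting atoms form a ring of five atoms.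

How far a bond has come means the share that it has made of its change in Wiberg bond order between the path's two ends; energies are electronic, at B3LYP-D3(BJ)/def2-SVP, in the gas phase, counted from the complex of the two partners. The barrier comes to 23.5 kcal/mol, the reaction energy to -44.8 kcal/mol. At the saddle point C6-C3 measures 2.39 Å (bond order 0.27) and O9-C4 measures 1.98 Å (bond order 0.37). At the saddle point the two forming bonds have come 31% of their way on the mean; its class, 405 steps computed alike, has a median of 30%, with eight of ten from 28% to 31%: this step lies at the upper edge of that span, within a point of its end. These steps split at their median reaction energy, -57.5 kcal/mol: the more downhill half has its saddle points at a median of 29%, the other half at 30%: within a point of each other: in this class the two halves do not part; this step is of the less downhill half. Its class beside two others computed alike, in the order of their median reaction energies; each gives that median and the median of how far the bonds have come at the saddle points: this step's class, 405 steps: -57.5 kcal/mol, 30%; a 6 pi electrocyclic ring closure, 174 steps: -22.7 kcal/mol, 40%; a Chugaev elimination, 42 steps: +2.6 kcal/mol, 45%. Within 2 points of the median of this step's class: there lie eight of ten or more of its steps, and so much a next step of the class has to allow for. A basis as small as def2-SVP describes oxidised sulfur poorly. On the same geometries the more reliable ωB97M-V/def2-TZVP gives this step a barrier of 30.8 kcal/mol and a reaction energy of -38.6 kcal/mol. At ωB97M-V/def2-TZVP the median reaction energy for this step's class would be about -50 kcal/mol in place of -57.5 kcal/mol.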